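What happens to this molecule, and what margin do I keep on the barrier of a further reaction of its kind?

Start with what the drawing puts on and beside the reacting atoms: `N#C[C:10]1=[C:8](C#N)[C@@:2]2(C3CCC3)[CH:9]=[CH:3][C@@H:7]1[CH2:11][CH2:1]2>>N#C[c:10]1[c:8](C#N)[c:2](C2CCC2)[cH:9][cH:3][cH:7]1.[CH2:11]=[CH2:1]`. The step drawn here, read from left to right, is a retro-Diels-Alder loss of an alkene from a bicyclooctadiene to an arene.

In the reactant, C2 and C7 are the two bridgehead carbons, and three two-carbon bridges join them. C2 bears a cyclobutyl group and no hydrogen, whereas C7 bears one hydrogen. One bridge is C8 and C10, joined by a double bond, and each of these two carbons bears a cyano group. C8 is bonded to C2, and C10 to C7, which places a cyano-bearing carbon next to each bridgehead. Another bridge is C9 and C3, also joined by a double bond, with one hydrogen on each carbon; C9 is bonded to C2, and C3 to C7. The remaining bridge is saturated: C1 and C11 are methylene carbons, with C1 bonded to C2 and C11 bonded to C7.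

Two bonds break in this step: C2-C1 and C7-C11. The saturated bridge leaves as ethylene, in which C1-C11 rises to a double bond. Among the six carbons that stay, C2-C8, C2-C9, C10-C7 and C7-C3 each gain double-bond character, and C8-C10 and C3-C9, drawn as double bonds in the reactant, become bonds of an arene ring. That new benzene ring bears the cyclobutyl group on C2, cyano groups on C8 and C10, and one hydrogen each on C7, C3 and C9.

Both barriers count from the reactant at its lowest located minimum, at B3LYP-D3(BJ)/def2-SVP in the gas phase, with geometries and harmonic frequencies of that level; in this class one molecule passes through the saddle point. The energy that vibrations keep at absolute zero, the zero-point energy, differs between starting point and saddle point: that difference is added. This reaction's barrier: 28.8 kcal/mol in electronic energy, 26.1 kcal/mol with zero-point energy; the correction is -2.7 kcal/mol. Four in five of 113 counted reactions of the class show a correction from -3.0 kcal/mol to -2.5 kcal/mol, median -2.7 kcal/mol. Taking 2.7 kcal/mol off the electronic barrier of each of these reactions gave the one with zero-point energy to within 0.3 kcal/mol in at least four cases in five: the margin to keep. 28.8 kcal/mol less 2.7 kcal/mol leaves 26.1 kcal/mol; computed: 26.1 kcal/mol; the gap, 0.0 kcal/mol, lies inside the margin.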